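Question: along which path does the epoxide oxygen of `C#CC#C[C@H]1CO1` migrate to give `C#CC1=C=CCO1`, where does the transition state lie, and how high is the barrier?

Start with the drawn structures, labelled as `C#C[C:3]#[C:6][C@H:2]1C[O:1]1>>C#C[C:3]1=[C:6]=[CH:2]C[O:1]1`. The reactant is a three-membered ring made of O1, C2 and a methylene carbon. C2 carries one hydrogen and a chain of four carbons holding two triple bonds. The chain starts at C6, which is joined to C2. C3 comes next, and beyond C3 sits the terminal ethynyl group. In the product O1 keeps its methylene carbon but is bonded to C3, so the ring as drawn has five members: O1, C3, C6, C2 and the methylene carbon. The bond C2-O1 breaks and the bond C3-O1 forms. The drawn triple bond C3-C6 drops to a double bond, and the drawn single bond C6-C2 rises to a double bond, so C6 ends up with two cumulated double bonds inside the ring. The reacting atoms O1, C2, C6 and C3 form a ring of four atoms at the transition state.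

What would one expect from this alone? The forecaster reasoned that the epoxide would open at C2 before anything else, helped by the alkynyl chain, which it thought could spread positive charge arising at C2. It argued that the linear alkyne should keep O1 away from C3 until the chain has bent. The forecaster therefore pictured a single saddle point but a path that would behave as two stages, opening and then closure on C3. The forecaster judged the cyclic product to be costly, so the transition state should come late and look like the product. The barrier was expected to cover an unassisted opening of the epoxide plus the distortion of the diyne chain.

Now follow the path itself. Two conventions come in here: what follows is electronic energy at B3LYP-D3(BJ)/def2-SVP in the gas phase wherever nothing else is named, with each barrier counted from the minimum at the reactant end of the path, and by bond order is meant the Wiberg bond order in the IAO basis, by charge the IAO charge.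

The two bonds to oxygen are the thing to look at on the reactant side of the summit. 25% into the stretch of the path in which the bonds change, the electronic energy at B3LYP-D3(BJ)/def2-SVP in the gas phase stands at 56.9 kcal/mol above the minimum at the reactant end of the path; C3-O1 is 2.26 Å long (bond order 0.12), C2-O1 is 1.80 Å long (0.68).

Where is the top of the path? The transition state lies at 56% of the stretch of the path in which the bonds change. On its position among the bond changes, the blind forecast that the transition state would be late does not hold: judged by how far the bond changes have come, the transition state is central. The summit gives a barrier in electronic energy above the minimum at the reactant end of the path at B3LYP-D3(BJ)/def2-SVP in the gas phase that comes to 67.3 kcal/mol. A second level applied to the same geometries yields a barrier in electronic energy above the minimum at the reactant end of the path at ωB97M-V/def2-TZVP//B3LYP-D3(BJ)/def2-SVP in the gas phase that comes to 69.6 kcal/mol. As for the height, the blind forecast of 46.0 kcal/mol for the barrier in electronic energy above the minimum at the reactant end of the path at B3LYP-D3(BJ)/def2-SVP in the gas phase came out 21.3 kcal/mol too low.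

Beyond the summit the same two oxygen bonds are worth a second look. 77% into the stretch of the path in which the bonds change, the electronic energy at B3LYP-D3(BJ)/def2-SVP in the gas phase stands at 61.3 kcal/mol above the minimum at the reactant end of the path; C3-O1 is 1.73 Å long (bond order 0.71), C2-O1 is 2.10 Å long (0.13).

Do the two bonds change one after the other? C2-O1 is half changed at 43% of the stretch of the path in which the bonds change, and C3-O1 is half changed at 68% of that stretch. The blind forecast that C2-O1 would change before C3-O1 along the path holds: along the path C2-O1 changes before C3-O1.

What remains is the number of stages: the forecast that the path would run in two stages does not hold: the path runs in one stage.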